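`[Pd:3](<-[C:4]1N(CCN1c1c(C)cc(C)cc1C)c1c(C)cc(cc1C)C)([C@@H:2](C(OC)=O)[CH2:6]c1ccc(OC)c(c1C)[C@@H]1C(NC(O1)=O)=O)[Br:5]`

Next to Pd3 sit C4, Br5 and C2; C2 carries a methyl ester and leads on to C6, where H6 and another hydrogen share the carbon with an aryl ring bearing methoxy, methyl and an oxazolidinedione ring. Let us put the whole step on the board: `[Pd:3](<-[C:4]1N(CCN1c1c(C)cc(C)cc1C)c1c(C)cc(cc1C)C)([C@@H:2](C(OC)=O)[CH2:6]c1ccc(OC)c(c1C)[C@@H]1C(NC(O1)=O)=O)[Br:5]>>[PdH:3]<-1(<-[CH:2](=[CH:6]1c1ccc(OC)c([C@H]2OC(NC2=O)=O)c1C)C(=O)OC)([Br:5])<-[C:4]1N(CCN1c1c(C)cc(C)cc1C)c1c(C)cc(cc1C)C`

The step is the loss of a beta hydrogen from a palladium alkyl to the metal. At the start Pd3 carries a dimesityl imidazolidinylidene carbene and bromide. Geometries and energies were taken from OrbMol v2, a neural network potential. In the drawing Pd3-H6 forms while C6-H6 breaks; C6 joins Pd3 as part of the bound alkene. The oxazolidinedione ring keeps its stereocentre through the step and stays away from the metal, while C2 gives up its stereocentre as it joins the alkene.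

The drawing leaves us with questions, and we take them in turn. Does anything already hold H6 to the metal before the step begins? At the start H6 and C6 are held by Pd3 in an agostic contact that is not drawn. Which groups stand across the metal from each other, and what about other arrangements of the ligands? At the start C2 stands across Pd3 from C4, at the end the former H6 from Br5; rearranged forms were left out. How do the ester and the aryl ring lie on the new alkene? At the end the two groups on the bound alkene stand on opposite sides of the double bond.

Now we follow the atoms along the path. Where has H6 got to by the transition state? C6-H6 goes from 1.24 Å in the reactant form to 1.65 Å at the transition state, and Pd3-H6 is 1.55 Å at the saddle point and 1.54 Å in the product form. The angle C6-H6-Pd3 goes from 88° at the saddle point to 70° in the product form. What do the carbon pair do meanwhile, as they turn into the alkene? C2-C6 is 1.48 Å in the reactant form, 1.41 Å at the saddle and 1.37 Å in the product form. How do they sit on the metal? Pd3-C6 is 2.27 Å in the reactant form and 2.23 Å in the transition structure, and Pd3-C2 is 2.06 Å in the reactant form, 2.15 Å in the transition structure and 2.26 Å in the product form. And what of the ligands that take no direct part? Pd3-Br5 reads 2.49 Å at the saddle, against 2.44 Å in the reactant form and 2.54 Å in the product form, and Pd3-C4 moves from 2.05 Å through 2.02 Å at the saddle point to 1.98 Å.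

That leaves the energies, and we note first where they come from. OrbMol v2 approximates ωB97M-V/def2-TZVPD; a small network taught at this level on like steps corrected the electronic energies. What does H6 have to pay for this short trip to the metal? The measure is gas-phase electronic energy, from the starting form. The climb to the transition state costs a barrier that comes to 1.9 kcal/mol. A single starting conformer lies behind the barrier. Where does the path end up? The second minimum sits 1.3 kcal/mol below the first. How much weight can these figures carry? One barrier of the step, forward or back, lies near the method's error. The electronic energies hold no zero-point energy, and a hydrogen moves in this step.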